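The question is how high the barrier of the step `CC(C)[C:6]1=[C:8](Cl)[CH2:9][C:5](=[O:3])[CH2:2]1>>CC(C)[C:6]([C:8](Cl)=[CH2:9])=[CH2:2].[C-:5]#[O+:3]` stands, and how far that number differs from one level to the next on a single set of geometries.

The reactant is a five-membered ring made up of C5, C2, C6, C8 and C9. C5 carries the carbonyl oxygen O3 and sits between two methylene carbons, C2 and C9. C2 is bonded to C6, which bears the isopropyl group. C9 is bonded to C8, which bears the chlorine. C6 and C8 share the ring double bond. The right-hand side shows an open-chain diene and carbon monoxide. C9-C5 and C2-C5 therefore break, and C5-O3 rises to a triple bond. C9-C8 and C6-C2 each rise to a double bond, and C8-C6 drops to a single bond. The step drawn here, read from left to right, is a cheletropic loss of carbon monoxide from a cyclic ketone to a diene.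

Two questions are open. How high does the saddle point of this step stand above the reactant, and what energy separates the two sides of the reaction? The saddle point and the minima on both sides were optimised at B3LYP-D3(BJ)/def2-SVP, and every other level named below is a single point on those geometries. Barriers are counted from the reactant at its lowest located minimum; unless something else is named they are given in electronic energy, in the gas phase, at B3LYP-D3(BJ)/def2-SVP. For the ring that loses C5 and O3, the calculation finds a barrier in electronic energy above the reactant at its lowest located minimum at B3LYP-D3(BJ)/def2-SVP in the gas phase that comes to 55.5 kcal/mol. Between the ketone and its two fragments stands a reaction energy of 33.3 kcal/mol in electronic energy between the separate, relaxed molecules of the two sides at B3LYP-D3(BJ)/def2-SVP in the gas phase.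

What part does the dispersion term play in these numbers? The first single point leaves that term out. The step then shows a barrier in electronic energy above the reactant at its lowest located minimum at B3LYP/def2-SVP//B3LYP-D3(BJ)/def2-SVP in the gas phase that comes to 57.5 kcal/mol. Its two sides are separated by a reaction energy of 30.6 kcal/mol in electronic energy between the separate, relaxed molecules of the two sides at B3LYP/def2-SVP//B3LYP-D3(BJ)/def2-SVP in the gas phase. At B3LYP-D3(BJ)/def2-SVP, in electronic energy, the D3(BJ) dispersion term lowers the barrier, counted from the reactant at its lowest located minimum, by 2.0 kcal/mol.

The next pair of levels shares one functional and has two basis sets. What does each give for the same saddle point? The first of the pair yields a barrier in electronic energy above the reactant at its lowest located minimum at M06-2X/6-31G(d)//B3LYP-D3(BJ)/def2-SVP in the gas phase that comes to 57.3 kcal/mol. Beside it stands a reaction energy of 31.5 kcal/mol in electronic energy between the separate, relaxed molecules of the two sides at M06-2X/6-31G(d)//B3LYP-D3(BJ)/def2-SVP in the gas phase. Set against B3LYP-D3(BJ)/def2-SVP, M06-2X/6-31G(d)//B3LYP-D3(BJ)/def2-SVP raises the barrier, counted from the reactant at its lowest located minimum, by 1.8 kcal/mol, both in electronic energy in the gas phase. The second of the pair yields a barrier in electronic energy above the reactant at its lowest located minimum at M06-2X/def2-TZVP//B3LYP-D3(BJ)/def2-SVP in the gas phase that comes to 56.0 kcal/mol. For the two sides of the step, the calculation has a reaction energy of 26.3 kcal/mol in electronic energy between the separate, relaxed molecules of the two sides at M06-2X/def2-TZVP//B3LYP-D3(BJ)/def2-SVP in the gas phase. Set against B3LYP-D3(BJ)/def2-SVP, M06-2X/def2-TZVP//B3LYP-D3(BJ)/def2-SVP moves the barrier, counted from the reactant at its lowest located minimum, by 0.5 kcal/mol, which counts as about the same, both in electronic energy in the gas phase.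

Two further levels remain. How far do their numbers stand from those of the geometry's own level? The former gives a barrier in electronic energy above the reactant at its lowest located minimum at PBE0-D3(BJ)/def2-TZVP//B3LYP-D3(BJ)/def2-SVP in the gas phase that comes to 60.1 kcal/mol. The loss of carbon monoxide then carries a reaction energy of 38.8 kcal/mol in electronic energy between the separate, relaxed molecules of the two sides at PBE0-D3(BJ)/def2-TZVP//B3LYP-D3(BJ)/def2-SVP in the gas phase. Set against B3LYP-D3(BJ)/def2-SVP, PBE0-D3(BJ)/def2-TZVP//B3LYP-D3(BJ)/def2-SVP raises the barrier, counted from the reactant at its lowest located minimum, by 4.6 kcal/mol, both in electronic energy in the gas phase. The latter gives a barrier in electronic energy above the reactant at its lowest located minimum at ωB97X-D/6-311+G(d,p)//B3LYP-D3(BJ)/def2-SVP in the gas phase that comes to 61.5 kcal/mol. The two sides now stand apart by a reaction energy of 32.2 kcal/mol in electronic energy between the separate, relaxed molecules of the two sides at ωB97X-D/6-311+G(d,p)//B3LYP-D3(BJ)/def2-SVP in the gas phase. Set against B3LYP-D3(BJ)/def2-SVP, ωB97X-D/6-311+G(d,p)//B3LYP-D3(BJ)/def2-SVP raises the barrier, counted from the reactant at its lowest located minimum, by 6.0 kcal/mol, both in electronic energy in the gas phase.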